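Look at this drawing: `c1ccc([C:5]#[N+:1][CH2-:6])cc1.CC[C:9]#[CH:7]>>CC[C:9]1=[CH:7][C:5](c2ccccc2)=[N:1][CH2:6]1`. On seeing it, the forecaster thought of the two ends of one dipole reaching for a triple bond at once. As drawn, from left to right, this step is a 1,3-dipolar cycloaddition of a nitrile ylide to an alkyne. Partner A is `[CH2-:6][N+:1]#[C:5]c1ccccc1`, which bears N1, C5 and C6, and partner B is `[CH:7]#[C:9]CC`, which bears C7 and C9.

Read the structures with me. C5 carries the phenyl group and C6 is a methylene end. C7 is the terminal carbon of the triple bond and C9 carries the ethyl group. The new bonds are C5-C7 and C6-C9. The product holds a five-membered ring.

How high should the climb be? The forecaster reasoned that partner A would be a highly reactive dipole with high-lying frontier orbitals. It reasoned that bending this dipole would be cheap, and it expected a low electronic barrier against a plain alkyne. The phenyl group on C5 should hold that barrier up a little. The forecaster expected the ethyl group on C9 to matter little. It also expected lost translational and rotational entropy to add to the electronic barrier in the free energy.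

And the geometry? The forecaster pictured C5 as carbene-like. It reasoned that the open terminus C7 would be the readier carbon to meet it. It expected C5-C7 to be the shorter forming bond at the transition state, and it expected C6-C9 to trail at a longer distance. Where on the path should the saddle point lie? The forecaster judged that both distances would be long and that the alkyne would be only slightly bent. It concluded that a strongly exergonic step would have an early transition state.

Now turn to the calculation. The optimised saddle point has a single imaginary frequency of 322i cm-1. What about the phenyl-bearing end? There you find a C5-C7 distance of 2.45 Å at the transition state. The forecast of 2.25 Å for C5-C7 was 0.20 Å too short. Over at the methylene end stands a C6-C9 distance of 2.51 Å. The forecast of 2.60 Å for C6-C9 was 0.09 Å too long, which counts as a hit. C6-C9 at the transition state, 2.51 Å, is longer than C5-C7, 2.45 Å. The path ends with a C5-C7 distance of 1.48 Å at the product end of the path and a C6-C9 distance of 1.51 Å.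

How far have these bonds come? Bond orders are Wiberg bond orders in the IAO basis and charges are IAO charges, at B3LYP-D3(BJ)/def2-SVP. At the saddle point you read C5-C7 with a bond order of 0.21 at the transition state and C6-C9 with a bond order of 0.20. The bonds of the old framework show C7-C9 with a bond order of 2.65 and C6-N1 with a bond order of 1.47. C5-C7 stands at 18% of its change in bond order, and C6-C9 stands at 20% of its change in bond order. On average the two forming bonds stand at 19% of their change in bond order. The blind forecast that the transition state would be early holds: the transition state is early.

What of the two new bonds side by side? C6-C9 and C5-C7 are about equally far along at the transition state, with a synchronicity of 0.97 at the transition state. C5-C7 makes up 29% of the stretching of the two forming bonds in the imaginary mode, and C6-C9 makes up 71% of the stretching of the two forming bonds in the imaginary mode. The path has a single stage.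

What does all this cost? The level is ωB97M-V/def2-TZVP//B3LYP-D3(BJ)/def2-SVP in the gas phase, the energies are given in free energy (low modes after Grimme, 1 atm) and a barrier is counted from the separated molecules, unless something else is named. Take the frontier orbitals next: the gap from the HOMO of partner B to the LUMO of partner A at B3LYP-D3(BJ)/def2-SVP, 5.7 eV, is smaller than the gap from the HOMO of partner A to the LUMO of partner B at B3LYP-D3(BJ)/def2-SVP, 6.5 eV. Charge moves as well: partner A has given up 0.10 e of charge at the transition state, and partner B has taken up 0.10 e of charge at the transition state.

Which partner pays for its new shape? The electronic distortion energy of partner B at B3LYP-D3(BJ)/def2-SVP in the gas phase, 6.6 kcal/mol, is smaller than that of partner A, 10.0 kcal/mol. The 10.0 kcal/mol of electronic energy to distort partner A, the 6.6 kcal/mol of electronic energy to distort partner B and the electronic interaction energy of -9.6 kcal/mol between them add up to the barrier of 7.0 kcal/mol in electronic energy above the separated molecules at B3LYP-D3(BJ)/def2-SVP in the gas phase. Across the whole step the calculation has a reaction energy of -76.5 kcal/mol in free energy (low modes after Grimme, 1 atm) between the separate, relaxed molecules of the two sides at ωB97M-V/def2-TZVP//B3LYP-D3(BJ)/def2-SVP in the gas phase.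

And the climb in free energy, the quantity you came for? The calculation arrives at a barrier that comes to 22.9 kcal/mol in free energy (low modes after Grimme, 1 atm) above the separated molecules at ωB97M-V/def2-TZVP//B3LYP-D3(BJ)/def2-SVP in the gas phase. The blind forecast of 19.0 kcal/mol for the barrier in free energy (low modes after Grimme, 1 atm) above the separated molecules at ωB97M-V/def2-TZVP//B3LYP-D3(BJ)/def2-SVP in the gas phase was 3.9 kcal/mol too low.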